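Which groups sit on the reacting atoms? The reaction as drawn is `COC[n:2]1[n:8][n:4][c:3](-c2ccccc2)[n:9]1>>COC[N-:2][N+:9]#[C:3]c1ccccc1.[N:8]#[N:4]`.

As drawn, from left to right, this step is a loss of dinitrogen from a 2-substituted tetrazole to a nitrile imine.

In the reactant, the tetrazole ring has five atoms: four nitrogens and one carbon. Ring nitrogen N2 carries a methoxymethyl group, attached through its methylene carbon, and C3 carries a phenyl group. N9 bears no substituent and stands between N2 and C3. N8 and N4 form the other link between those two atoms.

Which bonds change? C3-N4 breaks and N2-N8 breaks. With these two bonds gone, N8 and N4 leave the ring as one molecule, dinitrogen, in which N8-N4 is drawn as a triple bond.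

What does the other product look like? It is an open chain and holds no ring of the reacting atoms. C3-N9 is drawn there as a triple bond, with the phenyl group on C3. N9 carries a positive formal charge and its neighbour N2 a negative one, while the methoxymethyl group stands on N2. Neither the reactant nor dinitrogen carries a formal charge.

Barriers are told in electronic energy, at B3LYP-D3(BJ)/def2-SVP; no structure was relaxed in a solvent model: each such model acts on the gas-phase geometries as they are; every barrier is taken from the reactant at its lowest located minimum.

This step has a barrier of 44.0 kcal/mol in a conductor-like polarizable continuum model of acetonitrile and one of 45.2 kcal/mol in the SMD (solvation model based on density) continuum model of acetonitrile; that makes a shift of +1.2 kcal/mol.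

In the class as counted, 274 steps, the shifts centre on a median of +1.1 kcal/mol, with eight of ten inside +0.7 kcal/mol to +1.3 kcal/mol; this step is one of the counted; it lies within that span.

With a further step of the class in view, the class's rule gives that step's barrier in the SMD model of acetonitrile as the one in the conductor-like model of acetonitrile plus 1.1 kcal/mol; the margin that goes with the estimate is 0.4 kcal/mol (so far does the span reach from its median); such a margin leaves each model's own error aside.

Carried out on this step, the rule gives 44.0 kcal/mol plus 1.1 kcal/mol, that is 45.1 kcal/mol; the calculation in the SMD model of acetonitrile gives 45.2 kcal/mol, a distance of 0.1 kcal/mol, inside the margin; had nothing been added, 1.2 kcal/mol would lie between the two.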